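I read the drawing before anything else. The diene `F[C:2]([CH:6]=[CH2:5])=[CH2:8]` carries a fluorine on C2. C2 is joined to the methylene end C8 and to C6, and C6 leads on to the other methylene end, C5. The partner `O=C[CH:1]=[CH2:4]` has an aldehyde group on C1, and C4 is its free methylene end. Two bonds form: C5-C1 closes and C8-C4 closes. C6-C2 rises to a double bond. C5-C6, C2-C8 and C1-C4 each drop to a single bond. The product is `O=C[C@H]1CC=C(F)CC1`, a cyclohexene. The saddle point asked about is the exo one, with the aldehyde's carbonyl group s-cis to the C1-C4 double bond, and its reacting atoms make a ring of six.

How high is the climb? The forecaster reasoned that the aldehyde group pulls density from C1 and C4 and makes C4 the electrophilic end. It reasoned that fluorine feeds density toward C8, so that joining C8 to C4 should be the matched pairing. The fluorine was expected to help only slightly, since the forecaster thought its inductive pull partly cancels its donation. For the reaction energy the forecaster argued that trading two pi bonds for two sigma bonds should release a lot, and that the lost conjugation should take a little back.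

I need a convention now: barriers are counted from the separated molecules; unless something else is named they are given in electronic energy, in the gas phase, at ωB97M-V/def2-TZVP//B3LYP-D3(BJ)/def2-SVP. For this saddle point I get a barrier in electronic energy above the separated molecules at ωB97M-V/def2-TZVP//B3LYP-D3(BJ)/def2-SVP in the gas phase that comes to 18.1 kcal/mol. On the height, the blind forecast of 20.0 kcal/mol for the barrier in electronic energy above the separated molecules at ωB97M-V/def2-TZVP//B3LYP-D3(BJ)/def2-SVP in the gas phase was 1.9 kcal/mol too high, which counts as a hit. The way down to the cyclohexene is a reaction energy in electronic energy between the separate, relaxed molecules of the two sides at ωB97M-V/def2-TZVP//B3LYP-D3(BJ)/def2-SVP in the gas phase that comes to -45.6 kcal/mol. The blind forecast of -40.0 kcal/mol for the reaction energy in electronic energy between the separate, relaxed molecules of the two sides at ωB97M-V/def2-TZVP//B3LYP-D3(BJ)/def2-SVP in the gas phase was 5.6 kcal/mol too high.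

Same saddle point, other kinds of energy. With vibrations in the ground state the calculation gives a barrier in electronic energy with zero-point energy above the separated molecules at ωB97M-V/def2-TZVP//B3LYP-D3(BJ)/def2-SVP in the gas phase that comes to 20.0 kcal/mol. The thermal step brings a barrier in enthalpy above the separated molecules at ωB97M-V/def2-TZVP//B3LYP-D3(BJ)/def2-SVP in the gas phase that comes to 19.1 kcal/mol. Next comes a barrier in free energy (harmonic, 1 atm) above the separated molecules at ωB97M-V/def2-TZVP//B3LYP-D3(BJ)/def2-SVP in the gas phase that comes to 32.6 kcal/mol. Treating the soft vibrations differently, I find a barrier in free energy (low modes after Grimme, 1 atm) above the separated molecules at ωB97M-V/def2-TZVP//B3LYP-D3(BJ)/def2-SVP in the gas phase that comes to 32.9 kcal/mol. The standard state of a free energy for dissolved species is a fixed concentration of one mole per litre for every species, in place of a fixed gas pressure. On that footing the computed value is a barrier in free energy (low modes after Grimme, 1 M) above the separated molecules at ωB97M-V/def2-TZVP//B3LYP-D3(BJ)/def2-SVP in the gas phase that comes to 31.0 kcal/mol.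

Last, I move the starting point of the count. The two partners form a complex, and from there the optimised structures yield a barrier in electronic energy above the complex of the two partners at ωB97M-V/def2-TZVP//B3LYP-D3(BJ)/def2-SVP in the gas phase that comes to 17.7 kcal/mol.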